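The bonds to be made and broken are named by the atom labels of the reaction as drawn: `C[S@:8](=[N:2]C(=O)C1CC1)[C:7](C)(C)[CH3:4]>>C[S:8][NH:2]C(=O)C1CC1.C[C:7](C)=[CH2:4]`. As drawn, from left to right, this step is a syn elimination of a sulfilimine over five centres, the nitrogen taking the beta hydrogen, giving an alkene and a sulfenamide. H4-N2 forms, H4-C4 breaks and C7-S8 breaks. In the reactant, S8 has three partners: a methyl group, C7 and N2, with the link from sulfur to nitrogen drawn double. S8 is drawn with a defined configuration. Beyond sulfur, N2 carries an acyl group, whose carbonyl carbon is joined to a cyclopropane ring of three carbons. C7 carries two methyl groups in addition to C4 and S8. C4 is a third methyl carbon on C7, and H4 is one of its three hydrogens. In the alkene `[CH2:4]=[C:7](C)C`, C4-C7 rises to a double bond, with C4 as the methylene end and the two methyl groups on C7. In the sulfenamide `C[S:8][NH:2]C(=O)C1CC1`, the link from sulfur to nitrogen is drawn single. S8 there has two partners, the methyl group and N2, and its drawing carries no configuration mark. N2 bears the former H4 and the acyl group.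

A barrier is counted from the reactant at its lowest located minimum; the level is B3LYP-D3(BJ)/def2-SVP throughout, and the kind of energy is electronic; no structure was relaxed in a solvent model: each such model acts on the gas-phase geometries as they are. This step's barrier is 20.6 kcal/mol in the gas phase and 22.5 kcal/mol in a conductor-like polarizable continuum model of acetonitrile, and the shift is +1.9 kcal/mol. Among the steps counted for the class, 75 in all, the median shift of the barrier is +3.2 kcal/mol; eight of ten lie between +1.2 kcal/mol and +4.6 kcal/mol; this step belongs to those counted and lies within that span. Where a further step of this class comes in, the class's rule gives that step's barrier in the conductor-like model of acetonitrile as the one in the gas phase plus 3.2 kcal/mol, in most cases within 2.0 kcal/mol, the span's greatest distance from the median; the margin takes up the spread of the shift: how near a continuum model comes to a real solvent is another matter; at 2.0 kcal/mol the margin is over half of the median's 3.2 kcal/mol: the rule says which way the barrier shifts rather than how far. Carried out on this step, the rule gives 20.6 kcal/mol plus 3.2 kcal/mol, that is 23.8 kcal/mol; in the conductor-like model of acetonitrile the calculation finds 22.5 kcal/mol, so that 1.3 kcal/mol lies between the two, inside the margin; had nothing been added, 1.9 kcal/mol would lie between the two.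

How often such an estimate holds was counted on some computed cases of the class; for further cases it may hold less often.

This step's gas-phase barrier is better taken from ωB97M-V/def2-TZVP, which on the same geometries gives 32.6 kcal/mol.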